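`[CH:6]#[N+:9][CH2-:5].CC(=O)[C:3]1=[CH:8]C(=O)C=CC1=O`

Start with what stays the same. In both reactions `[CH:6]#[N+:9][CH2-:5]` adds across the C3-C8 double bond of a six-membered ring that carries two ring ketones. Two bonds form, C6-C3 and C5-C8, C3-C8 drops to a single bond, C6-N9 drops to a double bond, and a five-membered ring closes through C3, C8, C5, N9 and C6.

So what is different? Only the group on C3: acetyl in `CC(=O)[C:3]1=[CH:8]C(=O)C=CC1=O`, methoxycarbonyl in `COC(=O)[C:3]1=[CH:8]C(=O)C=CC1=O`. That group stands directly on an atom that gains a bond, and it is one atom away from C8, the other ring carbon that gains one.

You have three questions to carry along. What happens to the barrier? What does each new bond look like at the transition state? How evenly do the two bonds form?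

Take the barrier. What follows is electronic energy at ωB97M-V/def2-TZVP on geometries from B3LYP-D3(BJ)/def2-SVP in the gas phase wherever nothing else is named, with each barrier counted from the separated molecules. In the calculation, from the methoxycarbonyl member to the acetyl member the barrier in electronic energy above the separated molecules at ωB97M-V/def2-TZVP//B3LYP-D3(BJ)/def2-SVP in the gas phase goes down by 1.5 kcal/mol, from -5.9 kcal/mol to -7.4 kcal/mol.

Now go to the two transition states. The group stands on C3. The bond to ask about next is C6-C3, the one that forms at that atom. How long is it in each member? C6-C3 at the transition state of the methoxycarbonyl member, 2.48 Å, is shorter than that bond at the transition state of the acetyl member, 2.52 Å. Then take C5-C8, the new bond at C8, and set it beside C6-C3 within each member: C5-C8 at the transition state of the acetyl member, 2.39 Å, is shorter than C6-C3, 2.52 Å, and C5-C8 at the transition state of the methoxycarbonyl member, 2.42 Å, is shorter than C6-C3, 2.48 Å.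

Lengths are one measure, and bond orders are another. By bond order is meant the Wiberg bond order in the IAO basis, at B3LYP-D3(BJ)/def2-SVP. How far have the two forming bonds come? The mean share of their change in bond order that the two forming bonds have made at the transition state of the methoxycarbonyl member, 17%, and that at the transition state of the acetyl member, 15%, are about the same. And where on the path do you find these two structures? The transition state is early in both members.

How evenly do the two bonds change, then? The synchronicity at the transition state of the methoxycarbonyl member, 0.85, is larger than that at the transition state of the acetyl member, 0.76.

Where does the step end? The reaction energy in electronic energy between the separate, relaxed molecules of the two sides at ωB97M-V/def2-TZVP//B3LYP-D3(BJ)/def2-SVP in the gas phase for the methoxycarbonyl member, -74.5 kcal/mol, and that for the acetyl member, -73.8 kcal/mol, are about the same.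

Beside the barrier change you began with, note that the barrier in electronic energy above the separated molecules at B3LYP-D3(BJ)/def2-SVP in the gas phase for the methoxycarbonyl member, -9.1 kcal/mol, is higher than that for the acetyl member, -10.3 kcal/mol.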